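What has to change, atom by atom, to get from one side to the other of `CC[C@H:7]([C:9](C)=[O:5])[Si:4](C)(C)C>>CC/[CH:7]=[C:9](\C)[O:5][Si:4](C)(C)C`?

Start with the bonds to be made and broken: Si4-O5 forms and Si4-C7 breaks. The step drawn here, read from left to right, is a 1,3-shift of a silyl group from carbon to oxygen.

On the left stands a ketone. Its carbonyl carbon, C9, holds O5 by a double bond and carries a methyl group. The neighbouring carbon, C7, carries an ethyl group, one hydrogen and a trimethylsilyl group, whose silicon is Si4, and as drawn C7 is a stereocentre.

On the right stands a silyl enol ether. O5 now links C9 to Si4, C9-O5 drops to a single bond, and C7-C9 rises to a double bond. C7 has become a doubly bonded carbon with the ethyl group and one hydrogen, and the stereocentre is gone. C9 carries the methyl group and O5. As drawn, the ethyl group on C7 and the methyl group on C9 stand on the same side of the double bond, with O5 on the opposite side.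

Electronic energies in the gas phase are used throughout; one set of geometries, optimised at B3LYP-D3(BJ)/def2-SVP, serves both levels; a reaction energy is the difference between the reactant and the product, each at its lowest located minimum. From B3LYP-D3(BJ)/def2-SVP to B3LYP-D3(BJ)/def2-TZVP this step's reaction energy goes from -7.3 kcal/mol to -10.2 kcal/mol; that is a shift of -2.9 kcal/mol. Within the class, over 203 counted steps, the shift has a median of -2.5 kcal/mol, eight of ten from -3.3 kcal/mol to -1.8 kcal/mol; among those counted, this step lies inside that span. For a further step of this class, take 2.5 kcal/mol off its reaction energy at B3LYP-D3(BJ)/def2-SVP to estimate the one at B3LYP-D3(BJ)/def2-TZVP, with a margin of 0.8 kcal/mol (how far that span reaches from its median); what the margin covers is the shift's spread among the counted steps, not the error of either level. Worked on this step, -7.3 kcal/mol less 2.5 kcal/mol makes -9.8 kcal/mol; the value computed at B3LYP-D3(BJ)/def2-TZVP is -10.2 kcal/mol, a gap of 0.4 kcal/mol, inside the margin.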